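The forecaster could see the structures of this step, the bonds that change, the level and the medium; it could see no number of the calculation. The reaction, with labels on the reacting atoms, is drawn as `CCC(C)(C)[CH:3]=[O+:6][BH3-:8]>>CCC(C)(C)[CH2:3][O:6][BH2:8]`. The step drawn here, read from left to right, is a hydride shift from boron to carbon in the Lewis adduct of a borane and a carbonyl compound. In the reactant, O6 is double-bonded to C3 and also bonded to B8, with a formal positive charge on O6 and a formal negative charge on B8. B8 holds three hydrogens, H8 among them, and C3 bears one hydrogen and a quaternary carbon with two methyl groups and an ethyl group. H8-C3 forms, B8-H8 breaks, and C3-O6 drops to a single bond. The product carries neither formal charge.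

The forecaster reasoned that coordination of O6 to boron would make C3 a strong hydride acceptor. It reasoned that the hydrides on the negatively charged B8 would be easy to release. The forecaster expected the purely alkyl group on C3 to offer no conjugation and to add to the barrier. It judged the shift to be facile because the charge separation of the reactant would be relieved directly along the path. The forecaster inferred a figure for the barrier from these points. The forecaster expected a very stable product and a strongly exothermic step. The forecaster reasoned that a strongly exothermic step onto a prepolarized carbon should have an early transition state. The forecaster assumed a definite length for each of the two bonds.

What follows is electronic energy at ωB97M-V/def2-TZVP on geometries from B3LYP-D3(BJ)/def2-SVP in the gas phase, with each barrier counted from the minimum at the reactant end of the path, wherever nothing else is named. The calculation gives a 13.9 kcal/mol barrier in electronic energy above the minimum at the reactant end of the path at ωB97M-V/def2-TZVP//B3LYP-D3(BJ)/def2-SVP in the gas phase. The blind forecast of 9.0 kcal/mol for the barrier in electronic energy above the minimum at the reactant end of the path at ωB97M-V/def2-TZVP//B3LYP-D3(BJ)/def2-SVP in the gas phase came out 4.9 kcal/mol too low. The computed step also has a -35.7 kcal/mol reaction energy in electronic energy between the minima at the two ends of the path at ωB97M-V/def2-TZVP//B3LYP-D3(BJ)/def2-SVP in the gas phase.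

The saddle point on this path comes with a single imaginary frequency of 241i cm-1. Of the stretching of the two forming and breaking bonds in the imaginary mode, H8-C3 makes up 99%. The bond that breaks appears in the optimised structures with B8-H8 at 1.22 Å at the reactant end of the path and B8-H8 at 1.24 Å at the transition state. The forecast of 1.33 Å for B8-H8 came out 0.09 Å too long, which counts as a hit. The bond that forms stands at H8-C3 at 2.09 Å. The forecast of 1.50 Å for H8-C3 came out 0.59 Å too short. The path closes with H8-C3 at 1.10 Å at the product end of the path.

The bond orders are of Wiberg's kind, in the IAO basis and the charges are IAO charges, at B3LYP-D3(BJ)/def2-SVP. The saddle point has an H8-C3 bond order of 0.06 at the transition state and a B8-H8 bond order of 0.88. Around the oxygen, the same structure has a C3-O6 bond order of 1.52 and a B8-O6 bond order of 0.55. The boron atom carries -0.25 e on B8 at the reactant end of the path and -0.20 e on B8 at the transition state. The carbon atom that receives the hydrogen carries 0.28 e on C3 at the reactant end of the path and 0.33 e on C3 at the transition state. The migrating atom itself has -0.02 e on H8 at the reactant end of the path and -0.03 e on H8 at the transition state.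

Along the path the bonds change in one stage. H8-C3 has covered 4% of the way to its product bond order at the transition state, and B8-H8 has covered 9% of the way to its product bond order. The two forming and breaking bonds have made 7% of their change in bond order on average, with a synchronicity of 0.60 at the transition state. As for the place of the saddle point on the path, the blind forecast that the transition state would be early holds: the transition state is early.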